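Begin with what sits at the reacting atoms of `C=[C:9]=[O:7].C/[CH:2]=[N:3]\N>>C=[C:9]1[O:7][C@H:2](C)[N:3]1N`: you have a methyl group and a hydrogen on C2, an amino group on N3, and a methylene group on C9. The steps classed with this one are steps that start from two molecules, taken from a public data set and computed anew; they share one pattern of bonds with it: a carbon-nitrogen bond forms, a carbon-oxygen bond forms, a carbon-nitrogen double bond becomes a single bond and a carbon-oxygen double bond becomes a single bond. In the steps of one class the same bonds change and the same ones share an atom; the members have at most 9 non-hydrogen atoms. What are the two molecules? On one side you have ketene, with C9 doubly bonded to O7 and to the methylene carbon. On the other you have the hydrazone of acetaldehyde, with a double bond between C2 and N3 and a single bond from N3 to the amino nitrogen. Which atoms join up? N3-C9 forms, and C2-O7 forms. And what happens to the double bonds at those atoms? C9-O7 drops to a single bond, and C2-N3 drops to a single bond. What is new in the product? You now see a four-membered ring, in which O7 and N3 each link C2 and C9. C2 is a stereocentre drawn in one configuration, O7 is bonded to two carbons, N3 has the amino group as its third substituent, and C9 carries the methylene group outside the ring. Both barriers are electronic energies in the gas phase, counted from the separated molecules, on geometries from B3LYP-D3(BJ)/def2-SVP. The barrier of this step: 34.0 kcal/mol at B3LYP/def2-SVP; 29.7 kcal/mol at B3LYP-D3(BJ)/def2-SVP; the move, -4.3 kcal/mol. That move has a median of -4.7 kcal/mol in its class (88 steps computed alike) and runs from -5.9 kcal/mol to -3.9 kcal/mol in eight of ten: this step lies inside that span. To estimate the barrier at B3LYP-D3(BJ)/def2-SVP of a next step computed alike, take its barrier at B3LYP/def2-SVP, add the median of the class and keep 1.2 kcal/mol as allowance; eight of ten or more of the counted steps lay inside. On this step itself the barrier at B3LYP/def2-SVP lies 4.3 kcal/mol from the one at B3LYP-D3(BJ)/def2-SVP; the median added brings it to 29.3 kcal/mol, 0.4 kcal/mol away: within the allowance. This step is one of the 88 steps counted.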